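Can you take me through this step atom by atom, and tell me how high its barrier is?

Start with the groups on and next to the reacting atoms in `C/[N+:7]([CH2-:4])=[CH:1]\C#N.C[Se][CH:3]=[CH2:9]>>C[Se][C@@H:3]1[C@H:1](C#N)[N:7](C)[CH2:4][CH2:9]1`. As drawn, from left to right, this step is a 1,3-dipolar cycloaddition of an azomethine ylide to an alkene.

In the ylide, three labelled atoms make up the reacting chain: C4, N7 and C1. C4 is a methylene end with a formal negative charge, and it carries two hydrogens beside its bond to N7. N7 bears the formal positive charge, and a methyl group sits on it. C1 is doubly bonded to N7 and carries one hydrogen and a cyano group.

The alkene brings two reacting atoms. C9 is a terminal methylene carbon with two hydrogens. Its neighbour C3 carries one hydrogen and a selenium atom, and that selenium bears a methyl group.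

Now pair the ends. C1 meets C3, and the new bond C1-C3 forms between the carbon with the cyano group and the carbon with the selenium. C4 meets C9, and the new bond C4-C9 forms between the two methylene carbons. Two bonds form and none breaks. C3-C9 drops to a single bond.

The product holds a new five-membered ring of one nitrogen and four carbons. N7 is now a neutral ring nitrogen with its methyl group, and its link to C1 is drawn single. C1 bears the cyano group and C3 the selenium group, on neighbouring ring positions, and both carbons are drawn with a definite configuration.

Gas phase, electronic energies, barriers from the complex of the two partners; the geometries come from B3LYP-D3(BJ)/def2-SVP. The transition state computed for this step is the endo one. Counted from the separated molecules this step's barrier at B3LYP/def2-SVP is 8.2 kcal/mol: the two first bind to a complex 2.1 kcal/mol below them, and it is from that complex that the climb to the saddle point starts; so the barriers here count from it. Keep basis-set superposition in mind: with a double-zeta basis, partners that sit close use each other's basis functions, so the complex and the saddle point both come out a few kcal/mol too low relative to the separated molecules. 10.3 kcal/mol at B3LYP/def2-SVP, 7.3 kcal/mol at B3LYP-D3(BJ)/def2-SVP: this step's barrier moves by -3.0 kcal/mol between the two. Among the 308 steps of its class computed alike the median move is -2.1 kcal/mol; between -3.2 kcal/mol and -1.3 kcal/mol lie eight of ten: this step lies inside that span. The barrier at B3LYP/def2-SVP with the class's median added came within 1.1 kcal/mol of the barrier at B3LYP-D3(BJ)/def2-SVP in eight of ten or more of these steps: allow for as much on a next step of the class. On this step itself 10.3 kcal/mol with the median added gives 8.2 kcal/mol, 0.9 kcal/mol from the 7.3 kcal/mol at B3LYP-D3(BJ)/def2-SVP: within that allowance; taken as it is, the barrier at B3LYP/def2-SVP misses that at B3LYP-D3(BJ)/def2-SVP by 3.0 kcal/mol; this step is itself among the 308 steps counted.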